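`Br[C:9]#[N+:6][O-:7].C[C:5](C)=[CH:4]c1ccccc1F`

Two bonds have to be made here: C9-C5 and O7-C4. No bond breaks as drawn. Let me write the drawing out before anything else: `Br[C:9]#[N+:6][O-:7].C[C:5](C)=[CH:4]c1ccccc1F>>C[C:5]1(C)[C:9](Br)=[N:6][O:7][C@@H:4]1c1ccccc1F`. As drawn, from left to right, this step is a 1,3-dipolar cycloaddition of a nitrile oxide to an alkene.

I read one partner, `Br[C:9]#[N+:6][O-:7]`. C9 carries the bromine and a triple bond to N6. N6 carries the positive charge, and O7 the negative one. The other partner is `C[C:5](C)=[CH:4]c1ccccc1F`. C5 carries two methyl groups. C4 carries a hydrogen and the ring with the fluorine. C5 and C4 share a double bond. Now the product, `C[C:5]1(C)[C:9](Br)=[N:6][O:7][C@@H:4]1c1ccccc1F`. It holds a five-membered ring. I walk round that ring: C5, C9, N6, O7, C4, and C4 is joined to C5 again. The bromine stays on C9. The two methyl groups stay on C5. The ring with the fluorine stays on C4. The drawing commits me to this. C5-C4 drops to a single bond. C9-N6 goes from a triple bond to a double bond. O7 ends up bonded to both N6 and C4. C9 ends up bonded to C5, N6 and the bromine. The formal charges on N6 and O7 are gone in the product.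

I need my terms for energies and bonds now. Here the level is B3LYP-D3(BJ)/def2-SVP in the gas phase, energies are told in electronic energy and a barrier is measured from the complex of the two partners, save where something else is named. The bond orders are of Wiberg's kind, in the IAO basis and the charges are IAO charges.

Where does the transition state lie? 24% of the stretch of the path in which the bonds change lies before the transition state. How high does it stand? The climb to it comes out as a 13.1 kcal/mol barrier above the complex of the two partners, in electronic energy at B3LYP-D3(BJ)/def2-SVP in the gas phase. Beside that stands a 17.0 kcal/mol barrier above the complex of the two partners, in electronic energy at ωB97M-V/def2-TZVP//B3LYP-D3(BJ)/def2-SVP in the gas phase. At that place I look at C9-C5 and O7-C4: at 24% of the stretch of the path in which the bonds change, the electronic energy at B3LYP-D3(BJ)/def2-SVP in the gas phase is 13.1 kcal/mol above the complex of the two partners, with C9-C5 at 2.28 Å (bond order 0.25), O7-C4 at 2.45 Å (0.17). How far have these two forming bonds come in bond order at the transition state? At the transition state the two forming bonds stand, on average, at 23% of their change in bond order; under 40% counts as early and over 60% as late, so it is early; the per cent of the stretch measures something else, the place on the way.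

Do C9-C5 and O7-C4 change together or one after the other? Along the path C9-C5 changes before O7-C4. C9-C5 reaches half of its change at 39% of the stretch of the path in which the bonds change, and O7-C4 reaches half of its change at 55% of that stretch. The path runs in one stage.

Next I look again at C9-C5 and O7-C4, at a second place on the path: at 75% of the stretch of the path in which the bonds change, the electronic energy at B3LYP-D3(BJ)/def2-SVP in the gas phase is 15.6 kcal/mol below the complex of the two partners, with C9-C5 at 1.62 Å (bond order 0.90), O7-C4 at 1.95 Å (0.63). From the point at 75% of that stretch the energy has 28.2 kcal/mol yet to fall to the minimum at the product end of the path. The calculation gives a reaction energy of -43.8 kcal/mol between the minima at the two ends of the path, in electronic energy at B3LYP-D3(BJ)/def2-SVP in the gas phase. On the same geometries the more reliable ωB97M-V/def2-TZVP gives this step a reaction energy of -54.1 kcal/mol.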